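I begin at the reactant end of the path, with the two partners as drawn: `COC/[CH:9]=[N+:3]1\CCC(=O)[N-:1]1.C[N:6]=[CH2:2]>>COC[C@@H:9]1[N:3]2CCC(=O)[N:1]2[N:6](C)[CH2:2]1`. The step drawn here, read from left to right, is a 1,3-dipolar cycloaddition of an azomethine imine to an imine. This way round is one of two ways in which these two partners could add; calculation alone does not settle which way such partners take in an experiment.

Now I read the structures. One partner is `COC/[CH:9]=[N+:3]1\CCC(=O)[N-:1]1`. Its ring has five atoms: two nitrogens, two methylene carbons and a carbonyl carbon. N3 carries the positive charge and N1 the negative charge, and these two nitrogens are bonded to each other. N1 is also bonded to the carbonyl carbon. Outside the ring, N3 is double-bonded to C9, and C9 holds a hydrogen and a methoxymethyl group. C9, N3 and N1 make up the dipole, with N3 as its middle atom.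

The other partner is `[CH2:2]=[N:6]C`. C2 is a methylene end, double-bonded to N6, and N6 carries a methyl group.

The product is `COC[C@H:9]1[CH2:2][N:6](C)[N:1]2C(=O)CC[N:3]12`. I write down what each atom ends up with. C9 carries the methoxymethyl group, a hydrogen, N3 and C2. N6 carries its methyl group, C2 and N1. N1 keeps the carbonyl carbon and N3. The carbonyl group and the two methylene carbons of the old ring stay as drawn. Two bonds must form: C9-C2 and N1-N6. C9-N3 drops to a single bond, and C2-N6 drops to a single bond.

Two matters stay open, and I take them in turn along the path. For that I need a scale. Here the level is B3LYP-D3(BJ)/def2-SVP in the gas phase, energies are told in electronic energy and a barrier is measured from the complex of the two partners, save where something else is named. The bond orders are of Wiberg's kind, in the IAO basis and the charges are IAO charges.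

I watch C9 and C2 on one side, N1 and N6 on the other. 2% of the way along the stretch of the path in which the bonds change, the electronic energy at B3LYP-D3(BJ)/def2-SVP in the gas phase lies 9.1 kcal/mol above the complex of the two partners; C9-C2 measures 2.54 Å (bond order 0.07), N1-N6 measures 2.74 Å (0.04).

Where does the transition state lie? The transition state is reached at 41% of the stretch of the path in which the bonds change. How far have the two forming bonds come there? The two forming bonds have made 41% of their change in bond order at the transition state, on average: by that measure (under 40% early, over 60% late) it is central; where it lies on the way, in per cent of the stretch, is another measure.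

I stay with C9-C2 and N1-N6 at the top of the climb. 41% of the way along the stretch of the path in which the bonds change, the electronic energy at B3LYP-D3(BJ)/def2-SVP in the gas phase lies 22.1 kcal/mol above the complex of the two partners; C9-C2 measures 1.88 Å (bond order 0.55), N1-N6 measures 2.41 Å (0.26). The climb comes out as a 22.1 kcal/mol barrier above the complex of the two partners, in electronic energy at B3LYP-D3(BJ)/def2-SVP in the gas phase. Beside it stands a 26.4 kcal/mol barrier above the complex of the two partners, in electronic energy at ωB97M-V/def2-TZVP//B3LYP-D3(BJ)/def2-SVP in the gas phase. The shape of the transition state is endo.

Do the two new bonds change together or one after the other? Along the path N1-N6 lags behind C9-C2. C9-C2 reaches half of its change at 39% of the stretch of the path in which the bonds change, and N1-N6 reaches half of its change at 65% of that stretch. Along the path the bonds change in one stage.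

From the point at 41% of the stretch of the path in which the bonds change, the energy has 26.1 kcal/mol yet to fall to the minimum at the product end of the path. The step comes out with a reaction energy of -4.0 kcal/mol between the minima at the two ends of the path, in electronic energy at B3LYP-D3(BJ)/def2-SVP in the gas phase.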